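Which bonds have to be made and broken, atom by atom, in `C[CH:7]=[O:1].C[CH:8](C)[C:9](=O)[NH2:2]>>C[CH:7]([OH:1])[CH:8](C)C.O=[C:9]=[NH:2]`? Sorted by what happens to the bonds, this step stands with steps that start from two molecules, from a public data set, recomputed alike, in which likewise a carbon-carbon bond forms, a hydrogen-oxygen bond forms, a carbon-carbon bond breaks, a hydrogen-nitrogen bond breaks, a carbon-nitrogen single bond becomes a double bond and a carbon-oxygen double bond becomes a single bond. The sorting looks at the changing bonds and at which of them share an atom, at nothing beyond in the molecules; the members hold up to 10 non-hydrogen atoms.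

C7-C8 and O1-H2 are the new bonds. C8-C9 breaks, and so does H2-N2. C7-O1 drops to a single bond, and N2-C9 rises to a double bond.

What do the two molecules bring to these atoms? `C[CH:7]=[O:1]` is acetaldehyde: C7 is its carbonyl carbon, bearing one methyl group and one hydrogen, and O1 is its carbonyl oxygen. `C[CH:8](C)[C:9]([NH2:2])=O` is isobutyramide: C8 bears two methyl groups and one hydrogen and is joined to the amide carbon C9. C9 carries the carbonyl oxygen and N2, and N2 bears two hydrogens, one of them H2.

What shape do the reacting atoms take at the saddle point? There they form a ring of six atoms.

What is new in the products? In `C[CH:8](C)[CH:7](C)[OH:1]`, a secondary alcohol, C7 now bears the isopropyl group through C8, and O1 bears the former H2. The other product is `[NH:2]=[C:9]=O`, isocyanic acid, with C9 now bound to oxygen and N2 alone, and N2 bearing one hydrogen.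

Electronic energies in the gas phase, barriers from the separated molecules; both levels on geometries from B3LYP-D3(BJ)/def2-SVP.

At B3LYP/def2-SVP this step's barrier is 76.1 kcal/mol, at B3LYP-D3(BJ)/def2-SVP 68.0 kcal/mol: a move by -8.1 kcal/mol. That move has a median of -7.1 kcal/mol in its class (98 steps computed alike) and runs from -8.4 kcal/mol to -5.4 kcal/mol in eight of ten: this step lies inside that span. What to allow for on a next step of this class computed alike: 1.7 kcal/mol around the barrier at B3LYP/def2-SVP with the class's median added, as in eight of ten or more of these steps. On this step itself the barrier at B3LYP/def2-SVP lies 8.1 kcal/mol from the one at B3LYP-D3(BJ)/def2-SVP; the median added brings it to 69.0 kcal/mol, 1.0 kcal/mol away: within the allowance. The 98 steps counted include this step.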